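Good morning, everyone. Begin at the reactant end of the path, where every bond still stands as drawn. You have two molecules on the board. One is the nitro compound `FC(F)(F)[N+:4](=[O:7])[O-:6]`: N4 carries the trifluoromethyl group and the two oxygens, O7 and O6. The other is the alkyne `CC(=O)[C:8]#[CH:9]`: C8 carries the acetyl group, C9 carries its one hydrogen, and the two carbons share a triple bond. So the two ends of the alkyne differ, and you should keep the labels straight from here on.

What stands at the other end? The structure `CC(=O)[C:8]1=[CH:9][O:7][N:4](C(F)(F)F)[O:6]1`. Walk round its ring and you pass C8, C9, O7, N4 and O6, so you count five ring atoms. As drawn, from left to right, this step is a 1,3-dipolar cycloaddition of a nitro compound to an alkyne.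

Which bonds have to change? Two bonds form, O7-C9 and O6-C8. You can see what that means for each end of the alkyne: O7 ends up bonded to C9, the carbon with the hydrogen, and O6 ends up bonded to C8, the carbon with the acetyl group. O7-N4 drops to a single bond. C9-C8, a triple bond in the alkyne, is a double bond in the ring. And the rest? The trifluoromethyl group stays on N4, the acetyl group stays on C8, and nothing leaves: every atom of both molecules is still there in the ring compound.

That leaves you with some open questions. How high is the climb? Where on the path does the transition state lie? Do O7-C9 and O6-C8 change together or one after the other? And how much energy separates the two ends?

Let us fix our terms and walk the path. What follows is electronic energy at B3LYP-D3(BJ)/def2-SVP in the gas phase wherever nothing else is named, with each barrier counted from the complex of the two partners. The bond orders are of Wiberg's kind, in the IAO basis. Does the path break into separate stages? The path runs in one stage.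

Now stop on the climb and look at the two gaps, oxygen to carbon, that have to close. In the calculation, 24% into the stretch of the path in which the bonds change, the electronic energy at B3LYP-D3(BJ)/def2-SVP in the gas phase stands at 17.5 kcal/mol above the complex of the two partners; O7-C9 is 2.15 Å long (bond order 0.18), O6-C8 is 2.27 Å long (0.14).

Next, go to the top. How high is it? The calculation gives a barrier in electronic energy above the complex of the two partners at B3LYP-D3(BJ)/def2-SVP in the gas phase that comes to 24.4 kcal/mol. Right beside it stands a barrier in electronic energy above the complex of the two partners at ωB97M-V/def2-TZVP//B3LYP-D3(BJ)/def2-SVP in the gas phase that comes to 28.6 kcal/mol. And where on the path is this top? The transition state comes at 48% of the stretch of the path in which the bonds change. Judged by how far the bond changes have come, the transition state is central. At the transition state the reacting atoms form a ring of five atoms, so keep your eye on the two bonds that close it.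

Step on to the next point and read those same two gaps once more. Along the computed path, 49% into the stretch of the path in which the bonds change, the electronic energy at B3LYP-D3(BJ)/def2-SVP in the gas phase stands at 24.4 kcal/mol above the complex of the two partners; O7-C9 is 1.85 Å long (bond order 0.50), O6-C8 is 2.03 Å long (0.39). At 49% of that stretch the path is not yet at its end: the energy there lies 52.0 kcal/mol above the minimum at the product end of the path. The step has a -27.6 kcal/mol reaction energy in electronic energy between the minima at the two ends of the path at B3LYP-D3(BJ)/def2-SVP in the gas phase.

And what of the order of the two new bonds? In the calculation, O7-C9 is half changed at 51% of the stretch of the path in which the bonds change, and O6-C8 is half changed at 57% of that stretch.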